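A barrier means nothing until one knows what it is a barrier to, so the drawing has to come ahead of any energy. The step as drawn: `CC[C:3](=[O:1])[CH-:8][N+:7]#[C:9]C(F)(F)F>>CC[c:3]1[o:1][c:9](C(F)(F)F)[n:7][cH:8]1`. What sits on the atoms that matter? On the left, C3 carries an ethyl group and a double bond to O1; next to it, C8 carries one hydrogen and the formal negative charge; N7 carries the formal positive charge; and C9, joined to N7 by a triple bond, carries the trifluoromethyl group. Which atoms have to meet? The chain runs from O1 through C3, C8 and N7 to C9, and the one new bond drawn is C9-O1, with no bond drawn as breaking. The product on the right, `CCc1cnc(C(F)(F)F)o1`, carries a ring of five atoms, with the ethyl group and the trifluoromethyl group still in place on it. The step drawn here, read from left to right, is a ring closure of a C-acyl nitrile ylide to an oxazole.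

The saddle point and the minima on both sides were optimised at B3LYP-D3(BJ)/def2-SVP, and every other level named in this text is a single point on those geometries. What has to be known, then? How high is the barrier to closing C9-O1? And what does each change of level do to that number? Energies are given in electronic energy at B3LYP-D3(BJ)/def2-SVP in the gas phase and a barrier is counted from the reactant at its lowest located minimum, unless something else is named.

Begin with B3LYP/6-31G(d): what does this single point do to the barrier? In electronic energy in the gas phase, the change from B3LYP-D3(BJ)/def2-SVP to B3LYP/6-31G(d)//B3LYP-D3(BJ)/def2-SVP moves the barrier, counted from the reactant at its lowest located minimum, by 0.1 kcal/mol: the two values count as about the same. And what does the dispersion term do at the geometry's own level? At B3LYP-D3(BJ)/def2-SVP, in electronic energy, the D3(BJ) dispersion term moves the barrier, counted from the reactant at its lowest located minimum, by 0.3 kcal/mol: the two values count as about the same. Now M06-2X/6-311+G(d,p), a level with another name altogether: what does the change to it do? In electronic energy in the gas phase, the change from B3LYP-D3(BJ)/def2-SVP to M06-2X/6-311+G(d,p)//B3LYP-D3(BJ)/def2-SVP raises the barrier, counted from the reactant at its lowest located minimum, by 2.0 kcal/mol. The same question goes to M06-2X/6-31G(d). In electronic energy in the gas phase, the change from B3LYP-D3(BJ)/def2-SVP to M06-2X/6-31G(d)//B3LYP-D3(BJ)/def2-SVP raises the barrier, counted from the reactant at its lowest located minimum, by 1.3 kcal/mol. One level remains to be asked, ωB97M-V/def2-TZVP. In electronic energy in the gas phase, the change from B3LYP-D3(BJ)/def2-SVP to ωB97M-V/def2-TZVP//B3LYP-D3(BJ)/def2-SVP moves the barrier, counted from the reactant at its lowest located minimum, by 0.3 kcal/mol: the two values count as about the same.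

A shift is a difference, and a sceptic wants the heights themselves as well. What are they, level by level? Keeping the structures of the saddle point and of the minima on both sides as B3LYP-D3(BJ)/def2-SVP gave them, the barrier in electronic energy above the reactant at its lowest located minimum in the gas phase is 4.2 kcal/mol at B3LYP-D3(BJ)/def2-SVP, 4.1 kcal/mol at B3LYP/6-31G(d), 4.5 kcal/mol at B3LYP/def2-SVP, 6.2 kcal/mol at M06-2X/6-311+G(d,p), 5.5 kcal/mol at M06-2X/6-31G(d) and 3.9 kcal/mol at ωB97M-V/def2-TZVP.

The other end of the path still needs its numbers: what separates reactant and product at each of these levels? The geometry's own level yields a reaction energy of -41.6 kcal/mol in electronic energy between the reactant and the product, each at its lowest located minimum at B3LYP-D3(BJ)/def2-SVP in the gas phase. Next stand a reaction energy of -42.9 kcal/mol in electronic energy between the reactant and the product, each at its lowest located minimum at B3LYP/6-31G(d)//B3LYP-D3(BJ)/def2-SVP in the gas phase and a reaction energy of -42.0 kcal/mol in electronic energy between the reactant and the product, each at its lowest located minimum at B3LYP/def2-SVP//B3LYP-D3(BJ)/def2-SVP in the gas phase. Then come a reaction energy of -47.7 kcal/mol in electronic energy between the reactant and the product, each at its lowest located minimum at M06-2X/6-311+G(d,p)//B3LYP-D3(BJ)/def2-SVP in the gas phase and a reaction energy of -50.8 kcal/mol in electronic energy between the reactant and the product, each at its lowest located minimum at M06-2X/6-31G(d)//B3LYP-D3(BJ)/def2-SVP in the gas phase. The remaining number is a reaction energy of -49.1 kcal/mol in electronic energy between the reactant and the product, each at its lowest located minimum at ωB97M-V/def2-TZVP//B3LYP-D3(BJ)/def2-SVP in the gas phase.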